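`CO[C:6]([O:5][CH2:8][C:9](C)=[CH2:2])=[S:1]`

Let us begin with what is drawn on the board. C6 carries a methoxy group, a double bond to S1 and a single bond to O5. O5 is joined to the methylene C8, C8 is joined to C9, and C9 bears a methyl group and the terminal methylene C2.

Here is the step: `CO[C:6]([O:5][CH2:8][C:9](C)=[CH2:2])=[S:1]>>CO[C:6](=[O:5])[S:1][CH2:2][C:9](C)=[CH2:8]`.

The step drawn here, read from left to right, is a concerted [3,3] rearrangement of an O-allylic thiono compound to the S-allylic thiolo compound.

Reading the two sides, we see that S1-C2 forms and O5-C8 breaks. C6-O5 rises to a double bond, and S1-C6 drops to a single bond. C8-C9 rises to a double bond, and C9-C2 drops to a single bond. In the calculation, the reacting atoms at the saddle point form a ring of six atoms, a chair.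

How high is the barrier of this step? And when we say "the barrier", which number do we mean: which kind of energy, counted from which starting point?

We fix our convention first. The level is ωB97M-V/def2-TZVP//B3LYP-D3(BJ)/def2-SVP in the gas phase and the energies are given in electronic energy, unless something else is named; a barrier is counted from the reactant at its lowest located minimum.

We begin with the bare electronic energy, where the step faces a barrier above the reactant at its lowest located minimum, in electronic energy at ωB97M-V/def2-TZVP//B3LYP-D3(BJ)/def2-SVP in the gas phase that comes to 32.7 kcal/mol. Next comes zero-point energy, and here we write a barrier above the reactant at its lowest located minimum, in electronic energy with zero-point energy at ωB97M-V/def2-TZVP//B3LYP-D3(BJ)/def2-SVP in the gas phase that comes to 31.0 kcal/mol. For enthalpy, the calculation arrives at a barrier above the reactant at its lowest located minimum, in enthalpy at ωB97M-V/def2-TZVP//B3LYP-D3(BJ)/def2-SVP in the gas phase that comes to 30.8 kcal/mol. Free energy with harmonic vibrations brings us to a barrier above the reactant at its lowest located minimum, in free energy (harmonic, 1 atm) at ωB97M-V/def2-TZVP//B3LYP-D3(BJ)/def2-SVP in the gas phase that comes to 31.6 kcal/mol.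

The treatment after Grimme places each vibration's entropy between that of a harmonic oscillator and that of a free rotor, the softer the vibration the closer to the rotor, while zero-point energy and enthalpy stay harmonic. With it we have a barrier above the reactant at its lowest located minimum, in free energy (low modes after Grimme, 1 atm) at ωB97M-V/def2-TZVP//B3LYP-D3(BJ)/def2-SVP in the gas phase that comes to 31.4 kcal/mol.

Then the standard state. For the harmonic treatment we find a barrier above the reactant at its lowest located minimum, in free energy (harmonic, 1 M) at ωB97M-V/def2-TZVP//B3LYP-D3(BJ)/def2-SVP in the gas phase that comes to 31.6 kcal/mol. For the treatment after Grimme we find a barrier above the reactant at its lowest located minimum, in free energy (low modes after Grimme, 1 M) at ωB97M-V/def2-TZVP//B3LYP-D3(BJ)/def2-SVP in the gas phase that comes to 31.4 kcal/mol.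

From where do we count? So far, every count has started at the reactant at its lowest located minimum. The minimum at the reactant end of the path is a starting point of its own, and from it the step has a barrier above the minimum at the reactant end of the path, in electronic energy at ωB97M-V/def2-TZVP//B3LYP-D3(BJ)/def2-SVP in the gas phase that comes to 29.2 kcal/mol.

Where does the step lead? The path ends with a reaction energy of -14.3 kcal/mol between the minima at the two ends of the path, in electronic energy at ωB97M-V/def2-TZVP//B3LYP-D3(BJ)/def2-SVP in the gas phase. We also note a reaction energy of -13.2 kcal/mol between the minima at the two ends of the path, in electronic energy at B3LYP-D3(BJ)/def2-SVP in the gas phase.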